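I start at the reactant end of the path, with the ring whole. The molecule is `O=[S@@:2]1[CH2:5][CH:3]=[CH:1][C@@H:7](c2ccccn2)[O:8]1`. I walk round the ring by its labels: S2, C5, C3, C1, C7, O8, and back to S2. That makes six ring atoms. S2 carries a second oxygen outside the ring, drawn double. C5 is a methylene carbon bound to S2. C3 and C1 share the carbon-carbon double bond of the ring. C7 carries the pyridine ring and is bound to O8. O8 closes the ring at S2.

Now the whole step, as drawn: `O=[S@@:2]1[CH2:5][CH:3]=[CH:1][C@@H:7](c2ccccn2)[O:8]1>>O=[S:2]=[O:8].c1ccc(/[CH:7]=[CH:1]\[CH:3]=[CH2:5])nc1`. As drawn, from left to right, this step is a retro-hetero-Diels-Alder loss of sulfur dioxide from a sultine to a diene.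

I read the changes off the two sides. Two bonds break: C5-S2 and C7-O8. S2 and O8 stay joined and leave with the outer oxygen as sulfur dioxide. O8-S2 rises to a double bond. The four carbons stay in one chain, C7, C1, C3, C5, with the pyridine ring still on C7. C5 and C7 are the two ends of that chain. C1-C7 rises to a double bond. C5-C3 rises to a double bond. C3-C1 drops to a single bond. I check the hydrogens: C5 keeps two, and C3, C1 and C7 keep one each. No hydrogen moves. That is the bookkeeping. I commit to it and go to the energies.

Two things I fix now. The level here is B3LYP-D3(BJ)/def2-SVP in the gas phase and the kind of energy electronic energy, save where another is named; a barrier is measured from the minimum at the reactant end of the path. Bond orders are Wiberg bond orders in the IAO basis.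

My eyes go to C5-S2 and C7-O8, the two bonds that break. 2% of the way along the stretch of the path in which the bonds change the electronic energy at B3LYP-D3(BJ)/def2-SVP in the gas phase lies 4.4 kcal/mol above the minimum at the reactant end of the path; C5-S2 measures 1.95 Å (bond order 0.77), C7-O8 measures 1.50 Å (0.86).

Where does the transition state lie? The transition state lies at 35% of the stretch of the path in which the bonds change.

How high is that pass? The climb comes out as a barrier of 19.2 kcal/mol above the minimum at the reactant end of the path, in electronic energy at B3LYP-D3(BJ)/def2-SVP in the gas phase. Right beside it stands a barrier of 25.5 kcal/mol above the minimum at the reactant end of the path, in electronic energy at ωB97M-V/def2-TZVP//B3LYP-D3(BJ)/def2-SVP in the gas phase.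

How far have the two breaking bonds gone at that point? At the transition state the two breaking bonds stand, on average, at 53% of their change in bond order; under 40% counts as early and over 60% as late, so it is central; the per cent of the stretch measures something else, the place on the way. The reacting atoms there form a ring of six atoms, in the endo shape. In the calculation, the path has a single stage.

I look at C5-S2 and C7-O8 once more. 97% of the way along the stretch of the path in which the bonds change the electronic energy at B3LYP-D3(BJ)/def2-SVP in the gas phase lies 8.0 kcal/mol above the minimum at the reactant end of the path; C5-S2 measures 2.86 Å (bond order 0.07), C7-O8 measures 2.77 Å (0.03). The point at 97% of that stretch is not the path's end: its energy stands 6.4 kcal/mol above the minimum at the product end of the path. The calculation gives a reaction energy between the minima at the two ends of the path, in electronic energy at B3LYP-D3(BJ)/def2-SVP in the gas phase that comes to 1.6 kcal/mol.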